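As drawn, `C/[CH:8]=[NH+:2]/[C-:4](C)N.[CH4:3]>>C[CH:8]([NH:2][CH:4](C)N)[CH3:3]` places a methyl group and one hydrogen on C8 and a methyl group and an amino group on C4, with N2 standing between these two carbons. The bonds that change in this step: a carbon-carbon bond forms, a carbon-hydrogen bond forms, a carbon-hydrogen bond breaks and a carbon-nitrogen double bond becomes a single bond; the members of its class, steps that start from two molecules, drawn from a public data set and recomputed here, share this pattern. The class takes in which changing bonds share an atom and leaves out all else in a structure; in size the members go up to 9 non-hydrogen atoms.

One molecule is neutral overall and carries two formal charges on neighbouring atoms: N2 bears the positive charge and one hydrogen, and C4 bears the negative charge. A double bond links C8 to N2, and a single bond links N2 to C4. The other molecule is methane, in which C3 bears H3 and three further hydrogens. No bond links the two molecules as drawn. The two carbons flanking N2 are the atoms that receive the two fragments of methane: C3 is taken up at C8, and H3 is taken up at C4. C3-H3 breaks, C8-C3 forms as a new bond, and C4-H3 forms as a new bond. C8-N2 drops to a single bond. At the saddle point, C4, N2, C8, C3 and H3 form a ring of five atoms. The product carries no formal charge; C8 now bears two methyl groups and a hydrogen, and C4 bears a methyl group, an amino group and the former H3.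

Measured from the separated molecules, the two barriers share one level, B3LYP-D3(BJ)/def2-SVP, which also gave geometries and harmonic frequencies; each gas counts as ideal, 1 atm, 298.15 K; in this class two molecules meet at the saddle point. Zero-point energy, thermal enthalpy and entropy all change on the way up; the first two changes, and minus the temperature times the third, make the electronic barrier a free energy of activation. For this step the calculation gives 31.7 kcal/mol in electronic energy and 41.1 kcal/mol in free energy: its correction is +9.4 kcal/mol. The entropy term alone comes to +10.8 kcal/mol: at the saddle point two molecules move as one unit, and free motion has turned into vibration. 47 steps counted for the class: a median correction of +9.7 kcal/mol, four in five between +8.0 kcal/mol and +11.7 kcal/mol; this step's correction lies inside that range. An estimate for a further step of the class: its electronic barrier and 9.7 kcal/mol on top, give or take 2.0 kcal/mol; at least four counted steps in five bear that out. Tried on this step: 31.7 kcal/mol and 9.7 kcal/mol add up to 41.4 kcal/mol; the calculation gives 41.1 kcal/mol: 0.3 kcal/mol off, inside the margin.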